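I start by reading the bonds off the scheme: `FC(F)[C:4]#[N+:9][S-:8].CC[C:5]#[C:6]C(=O)OC>>CC[c:5]1[s:8][n:9][c:4](C(F)F)[c:6]1C(=O)OC`. Two bonds have to be made, C4-C6 and S8-C5. Nothing on the drawing has to break outright, but two bonds give up order: C4-N9 is a triple bond on the left and a ring bond on the right, and C6-C5 is likewise a triple bond on the left and a ring bond on the right. As drawn, from left to right, this step is a 1,3-dipolar cycloaddition of a nitrile sulfide to an alkyne.

Now the two partners. The nitrile sulfide is `FC(F)[C:4]#[N+:9][S-:8]`. Its reacting chain runs C4, N9, S8, with a formal positive charge on N9 and a formal negative charge on S8. S8 carries no other substituent and is bonded to nitrogen alone. C4 has its triple bond to N9 on one side and a difluoromethyl group on the other: one carbon carrying two fluorines and one hydrogen. The alkyne is `CC[C:5]#[C:6]C(=O)OC`. Neither C5 nor C6 carries a hydrogen, so both ends of the triple bond are substituted. C5 bears an ethyl group, attached through its methylene end. C6 bears a methyl ester, attached through the carbonyl carbon.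

The drawing also says which end goes where. S8 joins the carbon with the ethyl group, and C4 joins the carbon with the ester. The product is `CC[c:5]1[s:8][n:9][c:4](C(F)F)[c:6]1C(=O)OC`, and it has a five-membered ring. Going round it, the atoms are S8, N9, C4, C6 and C5, and C5 closes back onto S8. The sulfur-nitrogen bond of the nitrile sulfide is carried straight into the ring.

Every substituent keeps its carbon. The difluoromethyl group stays on C4, which has N9 and C6 as ring neighbours. The ester stays on C6, which lies between C4 and C5. The ethyl group stays on C5, which has S8 and C6 as ring neighbours. All three ring carbons therefore carry a substituent, and the ring holds no hydrogen of its own. N9 and S8 carry no substituent at all.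

Energies are electronic, at B3LYP-D3(BJ)/def2-SVP in the gas phase, counted from the complex of the two partners; how far a bond has come means the share made of its change in Wiberg bond order between the path's two ends. The barrier comes to 12.2 kcal/mol, the reaction energy to -79.1 kcal/mol. At the saddle point C4-C6 measures 2.33 Å (bond order 0.21) and S8-C5 measures 2.75 Å (bond order 0.22). The 205 steps of its class, computed alike, have a median of 18% for how far the two forming bonds have come at the saddle point, and eight of ten lie between 16% and 20%; here it is 18% on the mean: this step lies inside that span. Up to a reaction energy of -75.4 kcal/mol, their median, these steps make up the more downhill half, with saddle points at a median of 17%; the other half at 19%: in this class the bonds have come less far at the saddle points of the more downhill steps; this step is of the more downhill half. Three classes, computed alike and ordered by their median reaction energies, each with that median and, behind it, the median of how far the bonds have come at its saddle points: this step's class, 205 steps: -75.4 kcal/mol, 18%; a hetero-Diels-Alder reaction of a diene with a heterodienophile, 614 steps: -15.4 kcal/mol, 43%; a 1,5-shift of an acyl group between the two oxygens of an enol ester of a 1,3-dicarbonyl compound, 73 steps: +0.3 kcal/mol, 50%. On a next step of this step's class allow for 2 points to either side of the class's median: eight of ten or more of its steps lie within that; less far the more downhill that next step is. For steps of this kind the more reliable ωB97M-V/def2-TZVP puts the reaction energy about 8 kcal/mol lower than B3LYP-D3(BJ)/def2-SVP does, which would make it about -87 kcal/mol for this step. At ωB97M-V/def2-TZVP the median reaction energy for this step's class would be about -83 kcal/mol in place of -75.4 kcal/mol.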